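`C[C-:9]=[N+:2]=[C:3](C)C.[CH4:4]`

Methyl groups sit on both end carbons of the chain of C9, N2 and C3 as drawn, one on C9 and two on C3: `C[C-:9]=[N+:2]=[C:3](C)C.[CH4:4]>>C[C:9](=[N:2][CH:3](C)C)[CH3:4]`. In this step a carbon-carbon bond forms, a carbon-hydrogen bond forms, a carbon-hydrogen bond breaks and a carbon-nitrogen double bond becomes a single bond; the steps of its class, steps that start from two molecules, taken from a public data set and computed anew, all share this pattern of bonds between the same elements. In the steps of one class the same bonds change and the same ones share an atom; the members have at most 10 non-hydrogen atoms.

One molecule is an open chain with nitrogen in the middle, drawn with a double bond on each side of N2. The formal negative charge stands on C9 and the formal positive charge on N2, while C3 is drawn without a charge. Neither C9 nor C3 carries a hydrogen in this molecule. The other molecule is methane, with C4 at its centre and H4 as one of its four hydrogens. Of its four carbon-hydrogen bonds, the step breaks C4-H4. Methane is split across the chain: its methyl part, C4, goes to C9, and H4 goes to C3. The C4-C9 bond forms at one end of the chain and the C3-H4 bond forms at the other, and the C3-N2 bond drops to a single bond. In the product, C9 bears two methyl groups, one of them new, and C3 bears two methyl groups, the former H4 and a single bond to N2. The drawn product carries no formal charges.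

The two barriers told here count from the separated molecules; in this class two molecules meet at the saddle point; all at B3LYP-D3(BJ)/def2-SVP in the gas phase, the geometries and harmonic frequencies too. At absolute zero the vibrations still hold energy, the zero-point energy; its change up to the saddle point corrects the electronic barrier. This step's barrier goes from 39.9 kcal/mol in electronic energy to 39.1 kcal/mol with zero-point energy: by -0.8 kcal/mol. Four in five of 64 counted steps of the class show a correction from -1.6 kcal/mol to -0.2 kcal/mol, median -0.9 kcal/mol; this step's correction lies inside that range. The rule to carry over: electronic barrier less 0.9 kcal/mol gives the barrier with zero-point energy, within 0.7 kcal/mol for at least four in five counted steps. On this step the rule predicts 39.0 kcal/mol, the calculation finds 39.1 kcal/mol, 0.1 kcal/mol away, inside the margin.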